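`CC[C:6]#[C:9][CH2:5][B:1]1OCCO1.FC(F)[CH:7]=[O:3]`

Let us start by drawing the ring of six atoms on the board, the reacting atoms in their order around it: B1, C5, C9, C6, C7, O3, and from O3 back to B1. The reaction as drawn, with those labels on it, is `CC[C:6]#[C:9][CH2:5][B:1]1OCCO1.FC(F)[CH:7]=[O:3]>>CC[C:6](=[C:9]=[CH2:5])[C@H:7](C(F)F)[O:3][B:1]1OCCO1`. As drawn, from left to right, this step is a propargylboration of an aldehyde, in which the far end of the triple bond takes the carbonyl carbon over a ring of six.

We read the left side atom by atom. B1 carries two ring oxygen atoms and the methylene carbon C5. C5 is joined to C9, C9 is triple-bonded to C6, and C6 carries the ethyl group. In the other molecule, C7 carries the difluoromethyl group and a hydrogen, and C7 is double-bonded to O3.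

Now the right side. C6 carries C7, and C9 has a double bond to C6 and a double bond to C5. In the right-hand structure B1 carries three oxygen atoms, and C5 is a terminal methylene carbon. C7 is a stereocentre there, bearing hydrogen, O3, C6 and the difluoromethyl group. The ethyl group stays on C6 from left to right, and the two ring oxygen atoms stay on B1.

Two bonds form, C6-C7 and B1-O3, and one breaks, C5-B1. O3-C7 drops to a single bond, C9-C5 rises to a double bond, and C6-C9 is triple on the left and double on the right.

Two conventions go in the corner of the board. Unless the sentence names something else, read every energy as electronic energy at B3LYP-D3(BJ)/def2-SVP in the gas phase and every barrier as measured from the complex of the two partners. Bond orders are Wiberg bond orders in the IAO basis and charges are IAO charges.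

Now we walk the path from the reactant end, with our eyes on C6-C7, B1-O3 and C5-B1. In the calculation, the point at 25% of the stretch of the path in which the bonds change has an electronic energy at B3LYP-D3(BJ)/def2-SVP in the gas phase of 9.2 kcal/mol above the complex of the two partners, with 2.66 Å for C6-C7 (bond order 0.09), 1.81 Å for B1-O3 (0.41), 1.63 Å for C5-B1 (0.85).

Where does the transition state lie? The transition state is reached at 48% of the stretch of the path in which the bonds change.

How high does it stand? The climb comes out as a barrier that comes to 10.8 kcal/mol in electronic energy above the complex of the two partners at B3LYP-D3(BJ)/def2-SVP in the gas phase. Beside it stands a barrier that comes to 13.4 kcal/mol in electronic energy above the complex of the two partners at ωB97M-V/def2-TZVP//B3LYP-D3(BJ)/def2-SVP in the gas phase.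

How far have the three forming and breaking bonds come there? The three forming and breaking bonds have made 36% of their change in bond order at the transition state, on average: by that measure (under 40% early, over 60% late) it is early; where it lies on the way, in per cent of the stretch, is another measure.

Which of the two new bonds has come further at the transition state? At the transition state, B1-O3 is further along than C6-C7.

We look at C6-C7, B1-O3 and C5-B1 once more. On the computed path, the point at 50% of the stretch of the path in which the bonds change has an electronic energy at B3LYP-D3(BJ)/def2-SVP in the gas phase of 10.8 kcal/mol above the complex of the two partners, with 2.24 Å for C6-C7 (bond order 0.28), 1.56 Å for B1-O3 (0.68), 1.72 Å for C5-B1 (0.69). The point at 50% of that stretch is not the path's end: its energy stands 47.0 kcal/mol above the minimum at the product end of the path. The step as a whole has a -36.2 kcal/mol reaction energy in electronic energy between the minima at the two ends of the path at B3LYP-D3(BJ)/def2-SVP in the gas phase.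

Do B1-O3 and C5-B1 change together, or one after the other? Along the path C5-B1 lags behind B1-O3. Put in figures, B1-O3 has made half of its change by 39% of the stretch of the path in which the bonds change, and C5-B1 has made half of its change by 66% of that stretch.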